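On seeing the two structures, the forecaster thought of a cycloaddition in which a cyclic diene adds across an alkene that carries a secondary amide group. The drawn reaction is `C1[CH:2]=[CH:5][CH:6]=[CH:1]1.CNC(=O)[CH:7]=[CH2:9]>>CNC(=O)[C@@H:7]1[C@H:1]2C[C@H:2]([CH:5]=[CH:6]2)[CH2:9]1`. Read from the structures alone, two new bonds appear, C2-C9 and C1-C7, and they close a six-membered ring within a bicyclic product. To fix the names, partner A is `[CH:5]1=[CH:2]C[CH:1]=[CH:6]1`, which bears C1, C2, C5 and C6, and partner B is `[CH2:9]=[CH:7]C(=O)NC`, which bears C7 and C9. In partner B the amide carbonyl is attached to C7, and C9 is the unsubstituted methylene end.

The forecaster reasoned that the amide would pull electron density only weakly, because its nitrogen lone pair was thought to feed back into the carbonyl. It reasoned that the barrier should therefore sit above that of a comparable acrylate ester, and that it should stay below that of a plain alkene. The forecaster argued that the ring diene would need no change of conformation, which should keep the barrier from growing. On the geometry, the forecaster reasoned that the carbonyl group at C7 would polarise the alkene and would put the greater weight of the accepting orbital on C9. It expected C2-C9 to be the shorter of the two forming contacts at the saddle point, and it expected C1-C7 to be the longer one. The forecaster pictured both contacts as still long compared with single bonds and the reaction as strongly energy-releasing, so that the transition state should lie early.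

The calculation locates the saddle point for the endo approach with the amide s-cis; the reacting atoms form a ring of six atoms there, and the path has a single stage. The stationary point carries a single imaginary frequency of 448i cm-1. The geometry comes before the energies. At the methylene end, the optimised structure has C2-C9 at 2.10 Å at the transition state. On this distance, the forecast of 2.15 Å for C2-C9 came out 0.05 Å too long, which counts as a hit. At the carbon that bears the amide group, the same structure has C1-C7 at 2.37 Å. The forecast of 2.35 Å for C1-C7 came out 0.02 Å too short, which counts as a hit. For reference, the path ends with C2-C9 at 1.57 Å at the product end of the path and C1-C7 at 1.58 Å.

Distances are one measure of the saddle point; the electronic structure gives another. In what follows, by bond order is meant the Wiberg bond order in the IAO basis, at B3LYP-D3(BJ)/def2-SVP. By that measure, the bond order of C1-C7 at the transition state, 0.30, is smaller than that of C2-C9, 0.44. The four bonds of the carbon framework that change their order can be read beside these. Within partner A the analysis finds C2-C5 with a bond order of 1.40 at the transition state, C6-C1 with a bond order of 1.47 and C5-C6 with a bond order of 1.41. The alkene of partner B appears as C9-C7 with a bond order of 1.45. The same analysis assigns a synchronicity of 0.82 at the transition state. Expressed as progress, the two forming bonds have made 38% of their change in bond order on average at the transition state. Regarding the position of the saddle point along the path, the blind forecast that the transition state would be early holds: the saddle point is early.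

The frontier orbitals of the separate partners are also available, and the gap from the HOMO of partner B to the LUMO of partner A at B3LYP-D3(BJ)/def2-SVP, 6.3 eV, is larger than the gap from the HOMO of partner A to the LUMO of partner B at B3LYP-D3(BJ)/def2-SVP, 5.0 eV.

The energies come next, and a convention is needed: energies are given in electronic energy at ωB97M-V/def2-TZVP//B3LYP-D3(BJ)/def2-SVP in the gas phase, unless something else is named, and a barrier is counted from the separated molecules. A decomposition at the saddle-point geometry is available at the level of the geometry. Bending the diene costs 16.7 kcal/mol of electronic energy to distort partner A into its transition-state shape at B3LYP-D3(BJ)/def2-SVP in the gas phase. The alkene requires 9.0 kcal/mol of electronic energy to distort partner B into its transition-state shape at B3LYP-D3(BJ)/def2-SVP in the gas phase. Against these two costs stands an electronic interaction energy of -17.6 kcal/mol between the two distorted partners at the transition state at B3LYP-D3(BJ)/def2-SVP in the gas phase. At the level of the geometry itself the result is an 8.2 kcal/mol barrier in electronic energy above the separated molecules at B3LYP-D3(BJ)/def2-SVP in the gas phase. For the overall change the calculation returns a reaction energy of -29.7 kcal/mol in electronic energy between the separate, relaxed molecules of the two sides at ωB97M-V/def2-TZVP//B3LYP-D3(BJ)/def2-SVP in the gas phase. The refined single-point energies yield a 13.7 kcal/mol barrier in electronic energy above the separated molecules at ωB97M-V/def2-TZVP//B3LYP-D3(BJ)/def2-SVP in the gas phase. Against this figure, the blind forecast of 18.0 kcal/mol for the barrier in electronic energy above the separated molecules at ωB97M-V/def2-TZVP//B3LYP-D3(BJ)/def2-SVP in the gas phase came out 4.3 kcal/mol too high.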